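In `c1cc([C:4]#[N+:9][N-:5][CH:7]=[CH2:8])ccn1>>c1cc([C:4]2=[N:9][N:5]=[CH:7][CH2:8]2)ccn1` one bond has to be made outright, C4-C8, and none has to be broken outright; the remaining drawn changes are changes of bond order, at C4-N9, C7-C8 and N5-C7. As drawn, from left to right, this step is a 1,5-electrocyclisation of an N-vinyl nitrile imine.

The reactant holds an open chain of five atoms, running C4, N9, N5, C7, C8. C4 has no hydrogen and carries a pyridine ring, joined through the ring carbon opposite the ring nitrogen. C4-N9 is drawn as a triple bond. N9 carries the formal positive charge, N5 carries the formal negative charge, and the two are joined by a single bond as drawn. N5 has no hydrogen and carries the vinyl group through C7. C7 bears one hydrogen and is double-bonded to C8, the methylene end of the chain, with two hydrogens. The two ends of the chain, C4 and C8, are therefore the atoms that have to meet.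

C4-C8 forms and closes the chain. C4-N9 goes from a triple bond to a double bond, C7-C8 drops to a single bond, and N5-C7 rises to a double bond. The pyridine ring takes part in none of these changes. The product is a neutral five-membered ring with no formal charges left on N5 or N9. In this ring C4 bears the pyridine ring and C8 is a methylene group between C4 and C7.

Both barriers are electronic energies in the gas phase, counted from the reactant at its lowest located minimum, on geometries from B3LYP-D3(BJ)/def2-SVP. At M06-2X/def2-TZVP this step's barrier is 19.0 kcal/mol, at ωB97M-V/def2-TZVP 14.2 kcal/mol: a move by -4.8 kcal/mol. Among the 100 steps of its class computed alike the median move is -4.1 kcal/mol; between -5.1 kcal/mol and -3.7 kcal/mol lie eight of ten: this step lies inside that span. A next step of this class computed alike: its barrier at M06-2X/def2-TZVP plus the class's median, give or take 1.0 kcal/mol, is what to expect at ωB97M-V/def2-TZVP: it held in eight of ten or more of these steps. This step's own sum, 14.9 kcal/mol, misses its barrier at ωB97M-V/def2-TZVP by 0.7 kcal/mol: within the allowance; taken as it is, the barrier at M06-2X/def2-TZVP misses that at ωB97M-V/def2-TZVP by 4.8 kcal/mol; this step is itself among the 100 steps counted.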